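Student: How close can somebody come to the barrier and the saddle-point geometry of `C=[C:9](O)/[C:5](C)=[C:4](/N)[OH:1]>>C[C:5]#[C:4]N.C=[C:9](O)[OH:1]` from the drawing alone?

Tutor: Let us begin with what the forecaster could see, and what stayed hidden. It had the drawn structures, the list of bonds that change, the method and the medium. It had no energy, no length and no bond order from the calculation.

The drawing shows this much. The reactant `C=[C:9](O)/[C:5](C)=[C:4](/N)[OH:1]` gives two products, `C[C:5]#[C:4]N` and `C=[C:9](O)[OH:1]`. C9-O1 forms. C9-C5 breaks, and C4-O1 breaks. The atoms C9, C5, C4 and O1 make a ring of four atoms at the transition state. C4 carries an amino group, C5 a methyl group, and C9 carries a hydroxyl group and a terminal methylene group.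

Now the reasoning from the structures. The forecaster reasoned that a four-centre fragmentation of this kind could draw no help from a cyclic array of in-phase orbitals. The climb was therefore expected to be a demanding one. The forecaster thought that the amino group would steady positive character growing at C4 as the oxygen leaves. It reasoned that the lone pairs of the migrating oxygen could bind C9. The methyl group was thought to be a spectator. The forecaster held that none of these helpers could make the process easy, and that its estimate of the climb should stay where the four-centre argument put it. For the geometry, the forecaster expected both breaking bonds to be stretched considerably at the saddle point, and it guessed the carbon-carbon bond to be the more stretched of the two. For the position, the guess was that the transition state would be central.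

Next, the geometry that the calculation gives. The saddle point shows C9-O1 at 1.73 Å and C9-C5 at 1.56 Å and C4-O1 at 2.28 Å at the transition state. To ask how much bonding remains we need a convention: the bond orders are of Wiberg's kind, in the IAO basis and the charges are IAO charges, at B3LYP-D3(BJ)/def2-SVP on the data set's geometries. On the two breaking bonds the calculation finds that the bond order of C4-O1 at the transition state, 0.17, is smaller than that of C9-C5, 0.84. On how far each of them has come: C4-O1 stands at 84% of its change in bond order at the transition state, and C9-C5 stands at 17% of its change in bond order. For the forming bond, C9-O1 stands at 51% of its change in bond order. For the set of three, the three forming and breaking bonds have made 51% of their change in bond order on average. The remaining bond of the ring has a C4-C5 bond order of 1.89. In the charges, the calculation gives O1 with a charge of -0.70 e and C9 with a charge of 0.36 e.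

Now the energies, and a convention for them too: barriers are counted from the reactant as the data set optimised it on its own; unless something else is named they are given in electronic energy, in the gas phase, at B3LYP-D3/TZVP. The energies are the RGD1 data set's own, at B3LYP-D3/TZVP; the set assigned the saddle point to this reaction with a trained classifier and reports no path followed from it at a DFT level; bond orders and charges are ours, at B3LYP-D3(BJ)/def2-SVP on the data set's geometries. For the forward step the calculation gives an 87.8 kcal/mol barrier in electronic energy at B3LYP-D3/TZVP in the gas phase (above the reactant as the data set optimised it on its own). Between the two sides it gives a reaction energy of 45.3 kcal/mol in electronic energy at B3LYP-D3/TZVP in the gas phase (between the molecules of the two sides, each as the data set optimised it on its own). For the way back it gives a reverse barrier of 42.5 kcal/mol in electronic energy at B3LYP-D3/TZVP in the gas phase (above the separate products, each as the data set optimised it on its own).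

That leaves the verdicts, guess by guess. On the height: the blind forecast of 58.0 kcal/mol for the barrier in electronic energy at B3LYP-D3/TZVP in the gas phase (above the reactant as the data set optimised it on its own) came out 29.8 kcal/mol too low. On the carbon-carbon bond: the blind forecast of 2.05 Å for C9-C5 at the transition state came out 0.49 Å too long. On the carbon-oxygen bond: the forecast of 1.90 Å for C4-O1 came out 0.38 Å too short. On the position of the saddle point: the blind forecast that the transition state would be central holds: the saddle point is central.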